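The forecaster thought of the carbonyl bridge at once. I write down what it saw: `COC[C:3]1=[C:8](Cl)[C@@H:6]2CC[C@H:7]1[C:2]2=[O:4]>>COC[C:3]1=[CH:7]CC[CH:6]=[C:8]1Cl.[C-:2]#[O+:4]`.

I read the drawing. C2 carries O4 and is bonded to both C6 and C7. C3 and C8 share the double bond of the reactant. Chlorine sits on C8. The methoxymethyl group sits on C3. The product keeps a six-membered ring, and carbon monoxide stands apart. Two bonds break: C6-C2 and C7-C2. C6-C8 rises to a double bond. C3-C7 rises to a double bond. C8-C3 drops to a single bond. C2-O4 rises to a triple bond.

The step drawn here, read from left to right, is a cheletropic loss of carbon monoxide from a cyclic ketone to a diene.

I go back to the forecaster. The forecaster reasoned that the electrons of the breaking bonds would flow into the alkene between C3 and C8. That flow should ease the barrier. The one alkene should still need real thermal activation. The forecaster guessed a barrier on those terms.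

Next, the two breaking bonds. The forecaster reasoned, mistakenly, that chlorine could stabilise developing electron deficiency at C8 as C6-C2 loosened; any deficiency from that cleavage would fall on C6 and C3, the ends of the allyl unit, not on its middle carbon. The side chain on C3 should be a spectator. The forecaster expected mildly uneven cleavage, with C6-C2 a little longer than C7-C2 at the transition state. The forecaster guessed a length for each of the two.

Last, the look of the transition state. The forecaster expected a strong driving force from the conjugated diene and the very stable departing diatomic. Driving force and barrier together should leave the transition state neither clearly early nor late. The forecaster concluded that it would be central.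

I take the energies now. Unless something else is named, an energy here is an electronic energy at ωB97M-V/def2-TZVP on geometries from B3LYP-D3(BJ)/def2-SVP in the gas phase, and a barrier is counted from the reactant at its lowest located minimum. How high is the climb? On the geometries optimised at B3LYP-D3(BJ)/def2-SVP, the saddle point's and those of the minima on both sides, the barrier in electronic energy above the reactant at its lowest located minimum in the gas phase comes to 34.7 kcal/mol at B3LYP-D3(BJ)/def2-SVP, 41.3 kcal/mol at PBE0-D3(BJ)/def2-SVP, 40.9 kcal/mol at ωB97X-D/6-311+G(d,p), 40.5 kcal/mol at ωB97X-D/def2-TZVP and 38.2 kcal/mol at ωB97M-V/def2-TZVP. The blind forecast of 32.0 kcal/mol for the barrier in electronic energy above the reactant at its lowest located minimum at ωB97M-V/def2-TZVP//B3LYP-D3(BJ)/def2-SVP in the gas phase lies 6.2 kcal/mol under the calculated value.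

I move to the far end of the step. There the calculation has a reaction energy of 8.7 kcal/mol in electronic energy between the separate, relaxed molecules of the two sides at ωB97M-V/def2-TZVP//B3LYP-D3(BJ)/def2-SVP in the gas phase. In electronic energy at this level, the step is uphill and the forecaster's guess of a strong driving force does not hold.

Now I commit to the saddle point. The optimised structure has a single imaginary frequency of 483i cm-1. The path has a single stage.

I start at C6. The calculation has a C6-C2 distance of 1.55 Å at the reactant end of the path, then a C6-C2 distance of 2.12 Å at the transition state. The forecast of 2.14 Å for C6-C2 is 0.02 Å longer than the calculated value and counts as a hit.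

I cross to C7. Here I find a C7-C2 distance of 1.54 Å at the reactant end of the path, then a C7-C2 distance of 2.07 Å at the transition state. The forecast of 2.06 Å for C7-C2 is 0.01 Å shorter than the calculated value and counts as a hit.

I put the two lengths side by side. C6-C2 at the transition state, 2.12 Å, is longer than C7-C2, 2.07 Å. In the motion across the saddle, C6-C2 makes up 46% of the stretching of the two breaking bonds in the imaginary mode, and C7-C2 makes up 54% of the stretching of the two breaking bonds in the imaginary mode.

Now I want the electrons. The bond orders are of Wiberg's kind, in the IAO basis and the charges are IAO charges, at B3LYP-D3(BJ)/def2-SVP. The two breaking bonds carry a bond order of 0.39 for C6-C2 at the transition state and a bond order of 0.41 for C7-C2. The ring has a bond order of 1.37 for C6-C8, a bond order of 1.35 for C3-C7 and a bond order of 1.35 for C8-C3. The departing unit has a bond order of 2.23 for C2-O4. On its carbon I find 0.40 e on C2 at the reactant end of the path, then 0.19 e on C2 at the transition state.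

How far along is the step at the saddle? C6-C2 stands at 57% of its change in bond order, and C7-C2 stands at 55% of its change in bond order. On average the two breaking bonds stand at 56% of their change in bond order. At the transition state, C6-C2 and C7-C2 are about equally far along. The blind forecast that the transition state would be central holds: this is a central transition state.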